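Student: Which bonds have to be made and broken in `Cl[CH2:7]/[CH:3]=[CH:1]\[CH:8]=[CH2:9]>>Cl/[CH:7]=[CH:3]/[CH:1]=[CH:8]\[CH3:9]`, and what barrier does that take?

Tutor: The bond to make is H7-C9 and the bond to break is H7-C7. As drawn, from left to right, this step is a [1,5]-sigmatropic hydrogen shift.

Let us go slowly through the reactant, `[CH2:9]=[CH:8]/[CH:1]=[CH:3]\[CH2:7]Cl`. It is an open chain of five carbons, C7, C3, C1, C8 and C9 in that sequence. C7 is the saturated end: it bears the chlorine, the hydrogen H7 and one further hydrogen, and a single bond joins it to C3. C3 and C1 share a double bond, each carrying one hydrogen, and the chain is drawn cis across it, with C7 and C8 on the same side. C1-C8 is a single bond as drawn. C8 and C9 share the other double bond, and C9 is a bare methylene end with two hydrogens. H7 leaves one end of the chain, C7, for the other end, C9. No bond to chlorine changes, and the chlorine remains on C7.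

In the product, `[CH3:9]/[CH:8]=[CH:1]\[CH:3]=[CH:7]\Cl`, C9 is a methyl end bearing the former H7, and C7 bears the chlorine and one hydrogen. C7-C3 rises to a double bond and C1-C8 rises to a double bond, while C3-C1 drops to a single bond and C8-C9 drops to a single bond. As drawn, the chlorine and C1 lie trans across the new C7-C3 double bond, and C3 and C9 lie cis across the new C1-C8 double bond.

Barriers from the reactant at its lowest located minimum, in electronic energy, in the gas phase, on geometries optimised at B3LYP-D3(BJ)/def2-SVP. 36.8 kcal/mol at M06-2X/def2-TZVP, 36.9 kcal/mol at ωB97M-V/def2-TZVP: this step's barrier moves by +0.1 kcal/mol between the two. Its class, 502 steps computed alike, has a median of +0.2 kcal/mol for that change, with eight of ten from -0.4 kcal/mol to +1.0 kcal/mol: this step lies inside that span. Between M06-2X/def2-TZVP and ωB97M-V/def2-TZVP the class's median move is small, +0.2 kcal/mol: on a next step of this class computed alike it is the allowance that counts: 0.8 kcal/mol around the barrier at M06-2X/def2-TZVP with the median added, as in eight of ten or more of these steps. Tried on this step: 37.0 kcal/mol expected, 36.9 kcal/mol found at ωB97M-V/def2-TZVP: off by 0.1 kcal/mol, inside the allowance.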